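Imagine you are handed what the forecaster had: the two structures, the list of bonds that change, the level, the medium and the question. It had nothing computed, so no energy and no distance. Everything it said came from looking at the drawing, and you can look at the same drawing now.

Here is the reaction, with labels on the reacting atoms: `[CH3:9][OH:8].CC(C)(c1cccc(Cl)c1)[CH:1]=[O:3]>>[CH2:9]=[O:8].CC(C)(c1cccc(Cl)c1)[CH2:1][OH:3]`.

The step drawn here, read from left to right, is an uncatalysed transfer of two hydrogens from an alcohol to a carbonyl group.

Partner A is `[CH3:9][OH:8]`, which bears H8, H9, O8 and C9, and partner B is `CC(C)([CH:1]=[O:3])c1cccc(Cl)c1`, which bears C1 and O3.

Read the left side first. In partner A, C9 carries H9 and O8, and O8 carries H8. In partner B, C1 is double-bonded to O3 and also carries a quaternary carbon with two methyl groups and a chlorinated benzene ring. Now read the right side. The former H9 is bonded to C1, and the former H8 is bonded to O3. Two bonds form, H9-C1 and H8-O3, and two break, H9-C9 and O8-H8. Meanwhile C9-O8 rises to a double bond and C1-O3 drops to a single bond.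

What would you reason from that alone? Try it yourself before you read on. The forecaster reasoned that moving H8 between two oxygens should be cheap. It reasoned that moving H9 between two carbons should be costly, with no metal or acid present to polarise the carbonyl group. The forecaster guessed a figure for the barrier from that cost.

And the geometry? H9 was expected to stand roughly midway between C9 and C1, somewhat closer to C9. The forecaster reasoned that H9-C9 must weaken to trigger the step. The forecaster guessed a length for H9-C1 on those lines. H8 was expected to stay largely on O8. The forecaster reasoned that H8 would cross late, once the motion of H9 had made O3 basic. It guessed a length for O8-H8 to go with that. The forecaster judged that the transition state would look central, neither early nor late.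

Now open the calculation and take one item at a time. What kind of path is it? The path has a single stage, and its saddle point carries a single imaginary frequency of 1497i cm-1.

The level is ωB97M-V/def2-TZVP//B3LYP-D3(BJ)/def2-SVP in the gas phase and the energies are given in enthalpy, unless something else is named; a barrier is counted from the complex of the two partners.

How high is the climb? Keeping the structures of the saddle point and of the minima on both sides as B3LYP-D3(BJ)/def2-SVP gave them, the barrier in enthalpy above the complex of the two partners in the gas phase is 26.7 kcal/mol at B3LYP-D3(BJ)/def2-SVP, 31.3 kcal/mol at B3LYP/6-31G(d), 23.9 kcal/mol at PBE0-D3(BJ)/def2-SVP, 30.5 kcal/mol at ωB97X-D/def2-TZVP and 31.5 kcal/mol at ωB97M-V/def2-TZVP.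

The blind forecast of 36.0 kcal/mol for the barrier in enthalpy above the complex of the two partners at ωB97M-V/def2-TZVP//B3LYP-D3(BJ)/def2-SVP in the gas phase lies 4.5 kcal/mol over the calculated value.

For the step as a whole, the calculation has a reaction energy in enthalpy between the minima at the two ends of the path at ωB97M-V/def2-TZVP//B3LYP-D3(BJ)/def2-SVP in the gas phase that comes to 6.9 kcal/mol.

What does it cost to bring the molecules into shape for the saddle point? The electronic distortion energy of partner B at B3LYP-D3(BJ)/def2-SVP in the gas phase, 16.1 kcal/mol, is smaller than that of partner A, 50.0 kcal/mol. Set against that stands an electronic interaction energy of -44.5 kcal/mol between the two distorted partners at the transition state at B3LYP-D3(BJ)/def2-SVP in the gas phase.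

Turn now to the orbitals. The gap from the HOMO of partner A to the LUMO of partner B at B3LYP-D3(BJ)/def2-SVP, 6.1 eV, is smaller than the gap from the HOMO of partner B to the LUMO of partner A at B3LYP-D3(BJ)/def2-SVP, 8.3 eV.

By bond order is meant the Wiberg bond order in the IAO basis, by charge the IAO charge, at B3LYP-D3(BJ)/def2-SVP.

Which way does charge travel? Partner A has given up 0.20 e of charge at the transition state, and partner B has taken up 0.20 e of charge at the transition state.

Take the carbon side of the structure next. The path starts from an H9-C9 distance of 1.11 Å at the reactant end of the path and ends at an H9-C1 distance of 1.11 Å at the product end of the path. The saddle point has an H9-C9 distance of 1.35 Å at the transition state and an H9-C1 distance of 1.34 Å.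

The forecast of 1.40 Å for H9-C1 is 0.06 Å longer than the calculated value and counts as a hit.

On the oxygen side, you start from an O8-H8 distance of 0.97 Å at the reactant end of the path and end at an H8-O3 distance of 0.97 Å at the product end of the path. The saddle point has an H8-O3 distance of 1.18 Å at the transition state and an O8-H8 distance of 1.21 Å.

The forecast of 1.10 Å for O8-H8 is 0.11 Å shorter than the calculated value.

How far have the bonds come at that point? The bond order of H9-C1 at the transition state, 0.47, and that of H8-O3, 0.45, are about the same, and the bond order of H9-C9 at the transition state, 0.47, and that of O8-H8, 0.42, are about the same.

On average the four forming and breaking bonds stand at 51% of their change in bond order at the transition state.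

The blind forecast that the transition state would be central holds: the transition state is central.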